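`CO[C:6](=[CH2:9])[O:4][CH2:7][C:1](c1ccccc1)=[CH2:3]`

Notes to self, starting with what hangs where. C6 carries a methoxy group, is double-bonded to the methylene end C9 and is single-bonded to O4. O4 links over to the methylene C7. C7 sits on C1, which carries a phenyl ring and is double-bonded to the methylene end C3. The step as drawn: `CO[C:6](=[CH2:9])[O:4][CH2:7][C:1](c1ccccc1)=[CH2:3]>>CO[C:6]([CH2:9][CH2:3][C:1](c1ccccc1)=[CH2:7])=[O:4]`.

Reading across the arrow: C9-C3 forms and O4-C7 breaks. C6-O4 rises to a double bond and C7-C1 rises to a double bond, while C9-C6 drops to a single bond and C1-C3 drops to a single bond. On the right, C6 is the carbonyl carbon of a methyl ester, and C1 still has its phenyl ring.

As drawn, from left to right, this step is a Claisen-type [3,3]-sigmatropic rearrangement of an allyl vinyl or allyl aryl ether, sulfide or amine.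

The optimised transition state is a boat, with the reacting atoms in a ring of six atoms.

Now the forecaster's line of thought, kept apart from the numbers. It reasoned that the methoxy group on C6 would stabilize positive character as O4-C7 lengthens. It also reasoned, mistakenly, that the phenyl group on C1 would stabilize any radical or anionic character at C1 and its neighbours during that weakening; breaking O4-C7 puts radical or cationic character on the allyl ends C7 and C3, not on the middle carbon C1 that carries the phenyl. The forecaster concluded that both effects would let O4-C7 change ahead of C9-C3. It judged that the strong carbonyl being generated would place the transition state centrally. The forecaster expected a single stage through one transition state. The forecaster reasoned that a boat would cost more than a chair for the same substrate, and that this penalty would lift its barrier estimate.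

On to the calculation. The setting, unless another is named: electronic energy, B3LYP-D3(BJ)/def2-SVP, the gas phase, with a barrier measured from the minimum at the reactant end of the path. Charges are IAO charges and bond orders are Wiberg bond orders in the IAO basis.

Where does the transition state lie? The transition state is reached at 38% of the stretch of the path in which the bonds change. Watching C9-C3 and O4-C7 at this point: once 38% of the stretch of the path in which the bonds change lies behind, the electronic energy at B3LYP-D3(BJ)/def2-SVP in the gas phase has come to 20.7 kcal/mol above the minimum at the reactant end of the path; C9-C3 measures 2.49 Å (bond order 0.26), O4-C7 measures 1.84 Å (0.50). On its place along the path: the blind forecast that the transition state would be central does not hold: at the transition state the two forming and breaking bonds stand, on average, at 37% of their change in bond order; under 40% counts as early and over 60% as late, so it is early; the per cent of the stretch measures something else, the place on the way.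

Do the two bonds change together or one after the other? O4-C7 reaches half of its change at 39% of the stretch of the path in which the bonds change, and C9-C3 reaches half of its change at 54% of that stretch. At the transition state, C9-C3 is less advanced than O4-C7. The blind forecast that O4-C7 would change before C9-C3 along the path has the numbers leaning in its favour: they put O4-C7 ahead, though not by enough on every measure for a firm call.

The forecast that the path would run in one stage holds: the path runs in one stage.

How high is the climb? It comes out as a barrier that comes to 26.0 kcal/mol above the minimum at the reactant end of the path, in electronic energy at ωB97M-V/def2-TZVP//B3LYP-D3(BJ)/def2-SVP in the gas phase. Beside it stands a barrier that comes to 20.7 kcal/mol above the minimum at the reactant end of the path, in electronic energy at B3LYP-D3(BJ)/def2-SVP in the gas phase. The blind forecast of 27.0 kcal/mol for the barrier in electronic energy above the minimum at the reactant end of the path at B3LYP-D3(BJ)/def2-SVP in the gas phase proved 6.3 kcal/mol too high.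

Then back to C9-C3 and O4-C7 on the far side of the saddle: once 96% of the stretch of the path in which the bonds change lies behind, the electronic energy at B3LYP-D3(BJ)/def2-SVP in the gas phase has come to 15.5 kcal/mol below the minimum at the reactant end of the path; C9-C3 measures 1.74 Å (bond order 0.90), O4-C7 measures 2.37 Å (0.04).

At 96% of that stretch the path is not yet at its end: the energy there lies 20.6 kcal/mol above the minimum at the product end of the path. The calculation gives a reaction energy that comes to -36.1 kcal/mol between the minima at the two ends of the path, in electronic energy at B3LYP-D3(BJ)/def2-SVP in the gas phase.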